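`FC(F)[C:3]#[N+:9][N-:5]c1ccccc1.COC(=O)[C:1]#[N:4]`

Two groups flank the reacting atoms of the first partner. C3 carries a difluoromethyl group, with two fluorine atoms and one hydrogen on its carbon, and is joined by a triple bond to N9, which bears the formal positive charge. N9 is singly bonded to N5, which bears the formal negative charge and a phenyl group. In the second partner, C1 carries a methyl ester group through its carbonyl carbon and is joined by a triple bond to N4, which has no substituent. The reaction as drawn is `FC(F)[C:3]#[N+:9][N-:5]c1ccccc1.COC(=O)[C:1]#[N:4]>>COC(=O)[c:1]1[n:5](-c2ccccc2)[n:9][c:3](C(F)F)[n:4]1`. As drawn, from left to right, this step is a 1,3-dipolar cycloaddition of a nitrile imine to a cyano group.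

Every atom of both partners is found again in the product, and no bond is drawn as breaking. The product holds a five-membered ring. Its atoms, in order around the ring, are C1, N5, N9, C3 and N4. Two bonds must form to close it, C3-N4 and N5-C1. The new ring keeps C3 bonded to N9 and N4 bonded to C1, and the phenyl group stays on N5, the ester group on C1 and the difluoromethyl group on C3. The formal charges on N9 and N5 are gone in the drawn product.

What follows is electronic energy at B3LYP-D3(BJ)/def2-SVP in the gas phase, with each barrier counted from the complex of the two partners, wherever nothing else is named. The bond orders are of Wiberg's kind, in the IAO basis and the charges are IAO charges. The atoms to watch along the path are C3 and N4 on one side, N5 and C1 on the other. At 24% of the stretch of the path in which the bonds change, the electronic energy at B3LYP-D3(BJ)/def2-SVP in the gas phase is 9.7 kcal/mol above the complex of the two partners, with C3-N4 at 2.12 Å (bond order 0.25), N5-C1 at 2.37 Å (0.15). Where does the transition state lie? 27% of the stretch of the path in which the bonds change lies before the transition state. How far have the two forming bonds come there? At the transition state the two forming bonds stand, on average, at 18% of their change in bond order; under 40% counts as early and over 60% as late, so it is early; the per cent of the stretch measures something else, the place on the way. How high is that point? The calculation finds a barrier that comes to 9.8 kcal/mol above the complex of the two partners, in electronic energy at B3LYP-D3(BJ)/def2-SVP in the gas phase. Beside it stands a barrier that comes to 11.7 kcal/mol above the complex of the two partners, in electronic energy at ωB97M-V/def2-TZVP//B3LYP-D3(BJ)/def2-SVP in the gas phase. Along the path the bonds change in one stage.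

The atoms to look at next are again C3, N4, N5 and C1. At 98% of the stretch of the path in which the bonds change, the electronic energy at B3LYP-D3(BJ)/def2-SVP in the gas phase is 56.0 kcal/mol below the complex of the two partners, with C3-N4 at 1.39 Å (bond order 1.25), N5-C1 at 1.46 Å (1.16). The path goes on beyond the point at 98% of that stretch: the energy there is still 17.4 kcal/mol above the minimum at the product end of the path. The step has a -73.4 kcal/mol reaction energy between the minima at the two ends of the path, in electronic energy at B3LYP-D3(BJ)/def2-SVP in the gas phase.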